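`C/[N+:8]([CH2-:1])=[CH:9]/[C:4](C)=O.OC[C:3]#[CH:2]`

How far does swapping one group on C9 move a barrier? I start from the acetyl reaction as drawn: `C/[N+:8]([CH2-:1])=[CH:9]/[C:4](C)=O.OC[C:3]#[CH:2]>>C[N:8]1[CH2:1][CH:2]=[C:3](CO)[C@@H:9]1[C:4](C)=O`. The partner in the other reaction is `[CH2-]/[N+](C)=C\c1ccc(F)cc1`, with the same alkyne, `C#CCO`.

I read the atoms. C1 carries the formal negative charge, N8 the formal positive charge, and C9 is double-bonded to N8. C2 is the terminal alkyne carbon, and C3 bears the hydroxymethyl group. Two bonds form: C9-C3 and C1-C2. N8 already joins C1 and C9, so the product has a five-membered ring made of C1, C2, C3, C9 and N8.

Now the change. The acetyl group gives way to the 4-fluorophenyl group, and everything else stays. That group sits directly on C9, an atom that gains a bond. I write down what is open. Does the barrier move at all? Does C9-C3 respond, at the changed atom? Does C1-C2 respond, on the other side of N8? Does charge shift on C9, or on C1?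

I need energies now. For these, unless the sentence names something else, read every energy as electronic energy at ωB97M-V/def2-TZVP on geometries from B3LYP-D3(BJ)/def2-SVP in the gas phase and every barrier as measured from the separated molecules. In the calculation, going from the acetyl member to the 4-fluorophenyl member lowers the barrier in electronic energy above the separated molecules at ωB97M-V/def2-TZVP//B3LYP-D3(BJ)/def2-SVP in the gas phase by 4.2 kcal/mol, from 4.5 kcal/mol to 0.3 kcal/mol.

That settles the size. Next I look inside the two transition states. For bonds and charges, the bond orders are of Wiberg's kind, in the IAO basis and the charges are IAO charges, at B3LYP-D3(BJ)/def2-SVP. The transition state is early in both members.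

The change stands on C9. The bond to ask about now is C9-C3. Computed side by side, the two members are about the same in the share of its change in bond order that C9-C3 has made and the charge on C2, all at the transition state. I take that as it stands and move across the ring.

What about C1-C2? The share of its change in bond order that C1-C2 has made at the transition state of the 4-fluorophenyl member, 23%, is smaller than that at the transition state of the acetyl member, 29%.

Now the carbon that carries the group. What charge does C9 hold? The charge on C9 at the transition state of the acetyl member, -0.20 e, is more negative than that at the transition state of the 4-fluorophenyl member, -0.14 e.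

Where does each reaction end? The reaction energy in electronic energy between the separate, relaxed molecules of the two sides at ωB97M-V/def2-TZVP//B3LYP-D3(BJ)/def2-SVP in the gas phase for the acetyl member, -75.7 kcal/mol, is higher than that for the 4-fluorophenyl member, -88.6 kcal/mol.

The pair of barriers has a second reading: the barrier in electronic energy above the separated molecules at B3LYP-D3(BJ)/def2-SVP in the gas phase for the acetyl member, 1.0 kcal/mol, is higher than that for the 4-fluorophenyl member, -2.0 kcal/mol.

One atom remains, the carbon drawn with the formal negative charge. The charge on C1 at the transition state of the 4-fluorophenyl member, -0.26 e, is more negative than that at the transition state of the acetyl member, -0.20 e.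

Does the charge on C1 go along with the barrier here?

In this pair the lower barrier in electronic energy above the separated molecules at ωB97M-V/def2-TZVP//B3LYP-D3(BJ)/def2-SVP in the gas phase goes with the more negative charge on C1 at the transition state.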